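A: Start from the drawings. The methyl member is `C[C:2](=[CH:5]/N)/[C:7](N)=[CH:4]\C`, the hydrogen member `C/[CH:4]=[C:7](N)\[CH:2]=[CH:5]/N`. Both are open chains of four reacting carbons, C4, C7, C2 and C5. C4 bears a methyl group, C5 an amino group, C7 a second amino group.

B: And the one change?

A: It sits on C2, which carries a methyl group in one member and a hydrogen in the other. C2 is an inner carbon of the chain and the direct neighbour of C5.

B: Which bonds must change?

A: C5-C4 forms, and a ring of four atoms closes. C7-C4 drops to a single bond, C2-C5 drops to a single bond, and C7-C2 rises to a double bond. For the methyl member the whole step reads `C[C:2](=[CH:5]/N)/[C:7](N)=[CH:4]\C>>C[C:2]1=[C:7](N)[CH:4](C)[CH:5]1N`.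

B: What would one expect from the structures alone?

A: The forecaster reasoned that the group on C2 and the amino group on C7 would press on each other in the open diene. It thought that this penalty would already be paid in the reactant and would not increase on the way up. The forecaster argued that the methyl group should also act as a weak donor toward C7-C2 as that bond gains double-bond character. It held that a group away from the new bond could not do much. The methyl member was expected to close over the lower barrier, by a small margin.

B: Conventions, then the barriers.

A: For the energies, barriers are counted from the minimum at the reactant end of the path; unless something else is named they are given in electronic energy, in the gas phase, at ωB97M-V/def2-TZVP//B3LYP-D3(BJ)/def2-SVP. The calculation gives the direction plainly: the blind forecast that the methyl member would have the lower barrier holds: the barrier in electronic energy above the minimum at the reactant end of the path at ωB97M-V/def2-TZVP//B3LYP-D3(BJ)/def2-SVP in the gas phase for the hydrogen member, 54.1 kcal/mol, is higher than that for the methyl member, 52.2 kcal/mol.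

B: How wide is the gap?

A: By the calculation, the barrier in electronic energy above the minimum at the reactant end of the path at ωB97M-V/def2-TZVP//B3LYP-D3(BJ)/def2-SVP in the gas phase of the methyl member lies 1.9 kcal/mol below that of the hydrogen member. On its size, the blind forecast of 1.2 kcal/mol for the gap by which the methyl member would lie below the other, both barriers taken in electronic energy above the minimum at the reactant end of the path at ωB97M-V/def2-TZVP//B3LYP-D3(BJ)/def2-SVP in the gas phase, came out 0.7 kcal/mol too small, which counts as a hit.

B: Now the two transition states, side by side.

A: A word on terms: by bond order is meant the Wiberg bond order in the IAO basis, by charge the IAO charge, at B3LYP-D3(BJ)/def2-SVP. By the calculation, the transition state is central in both members. For the new bond and its two ends, the calculation finds that the two members are about the same in the share of its change in bond order that C5-C4 has made, the charge on C4 and the charge on C5, all at the transition state.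

B: Where does each step end?

A: At the product end of the path the calculation finds that the reaction energy in electronic energy between the minima at the two ends of the path at ωB97M-V/def2-TZVP//B3LYP-D3(BJ)/def2-SVP in the gas phase for the methyl member, 6.4 kcal/mol, is lower than that for the hydrogen member, 9.2 kcal/mol.

B: And the barriers at the level of the geometries?

A: There the calculation gives a barrier of 48.8 kcal/mol in electronic energy above the minimum at the reactant end of the path at B3LYP-D3(BJ)/def2-SVP in the gas phase for the methyl member. Beside it stands a barrier of 51.1 kcal/mol in electronic energy above the minimum at the reactant end of the path at B3LYP-D3(BJ)/def2-SVP in the gas phase for the hydrogen member.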